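`C[C@H]1C[O:11][CH2:3][O:12]1>>C[C@@H](C[OH:11])[O+:12]=[CH-:3]` is the first reaction of this case and `N[c:7]1[n:10][c:8](CO)o[cH:5]1>>N[C:7]1=[N:10][C:8]2(CO)O[CH:5]21` is the second. How close to each other do the two barriers lie, that of a dioxolane ring opening with a hydrogen shift from carbon to oxygen and that of an oxazole closing a bond across its own ring, in electronic energy and again in free energy?

The first reaction starts from `C[C@H]1C[O:11][CH2:3][O:12]1`. The molecule is a dioxolane, a saturated five-membered ring of two oxygen atoms and three carbon atoms, with one methyl group as its sole substituent. The methylene carbon C3 is bonded to both ring oxygens, O11 and O12, and H3 is one of its two hydrogens. O12 is bonded on its other side to the stereocentre that carries the methyl group, and O11 to the remaining ring methylene. Two bonds break and one forms. C3-H3 breaks, O11-C3 breaks, and O11-H3 forms, all in the same step. C3-O12, drawn single in the ring, rises to a double bond in the product. The outcome is `C[C@@H](C[OH:11])[O+:12]=[CH-:3]`, an open chain. What stands at the end and was absent at the start is a hydroxyl group, made of O11 and the former H3, and a pair of formal charges, positive on O12 and negative on C3, which keeps one hydrogen. The stereocentre and its methyl group are carried through, and none of their bonds is among those that change. At the saddle point three of the four named atoms form a ring, and a bond that changes lies outside it.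

The second reaction starts from `N[c:7]1[n:10][c:8](CO)o[cH:5]1`. The molecule is an oxazole, a five-membered ring of three carbon atoms, one nitrogen and one oxygen, drawn unsaturated throughout. C7 carries an amino group, C8 a hydroxymethyl group, and C5 a single hydrogen. N10 links C7 and C8, the unlabelled ring oxygen links C8 and C5, and C5 and C7 are neighbours. One bond forms and none breaks. C8-C5 forms across the ring. The product `N[C:7]1=[N:10][C:8]2(CO)O[CH:5]21` is bicyclic. A three-membered ring that holds the oxygen is fused to a four-membered ring that holds the nitrogen, and the new bond is the edge they share. C7-C5 drops to a single bond, C8-N10 drops to a single bond, and C7-N10 rises to a double bond. The amino group, the hydroxymethyl group and every hydrogen remain on the atoms that bore them, and the product is drawn with no formal charge.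

The two cases share no molecule, and the drawings part them in many respects. One ring is saturated and the other unsaturated. One carries a methyl group, the other an amino and a hydroxymethyl group. One reaction gives up its only ring and ends in a charge-separated chain, the other ends with two fused rings. Both begin from a five-membered heterocycle with oxygen in the ring. Read off the two drawings, one or more of the bonds that form or break in the first reaction end at a hydrogen atom, in the second reaction none does; both start from one molecule and end as one.

All barriers here stand at ωB97M-V/def2-TZVP on geometries from B3LYP-D3(BJ)/def2-SVP in the gas phase; each barrier is counted from the minimum at the reactant end of the path. A frequency calculation at B3LYP-D3(BJ)/def2-SVP gives the zero-point and thermal terms; the temperature is 298.15 K. From electronic energy to free energy, the first reaction's barrier in kcal/mol reads 80.2 (electronic energy), 75.6 (zero-point energy added), 75.5 (enthalpy), 76.1 (free energy, harmonic, 1 atm), 75.8 (free energy, low modes after Grimme, 1 M). For the second reaction, in kcal/mol: 79.3 in electronic energy, 76.3 with zero-point energy, 76.3 as an enthalpy, 76.6 as a free energy (harmonic, 1 atm), 76.4 as a free energy (low modes after Grimme, 1 M). A move of the standard state from 1 atm to 1 M changes neither free-energy barrier: one species goes in and one saddle point comes out in each reaction. Apart from the standard state, the last step moves the first reaction's barrier by about -0.3 and the second's by about -0.3 kcal/mol: the low modes' treatment after Grimme.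

For the opening of the dioxolane and the closure across the oxazole, in electronic energy and in free energy (low modes after Grimme, 1 M) alike the two barriers lie within 1.0 kcal/mol of each other. In the hydrogen shift of the dioxolane and the carbon-carbon closure of the oxazole, adding zero-point energy moves the first reaction's barrier by -4.6 and the second reaction's by -3.0 kcal/mol: the first reaction's step is the lower by 1.6 kcal/mol. Counted off the drawings, the dioxolane has eight bonds to hydrogen and the oxazole six; above 2,500 cm-1 the first reaction has eight modes in the reactant and seven at the saddle point, the second six and six; in both the first count equals the number of bonds to hydrogen atoms. C3-H3 is the bond to hydrogen that breaks in the dioxolane; the modes above 2,500 cm-1 move the first reaction's barrier by -4.3 and the second's by -0.3 kcal/mol: the first reaction's part is the lower by 4.0 kcal/mol; all other modes together move the first's by -0.3 and the second's by -2.7 kcal/mol. For the ring opening and the ring closure drawn above, as in 79 of 100 pairs of this kind, the reaction with a hydrogen among the atoms whose bonds form or break has the lower zero-point step. The modes above 2,500 cm-1 are the stretches of the bonds to hydrogen; in the first reaction the hydrogen whose bond breaks has no such stretch at the saddle point, and that stretch's zero-point energy comes off the barrier. Taken by itself, the dioxolane opening passes a hydrogen from carbon to oxygen within one molecule; -4.6 kcal/mol is the first reaction's zero-point step; the 345 reactions from one molecule, where a hydrogen goes from carbon to oxygen, have a median of -4.1, with the first tenth at -5.2 and the last at -2.9 kcal/mol: it lies between the two tenths. The oxazole closure changes bonds among carbon and nitrogen atoms alone; -3.0 kcal/mol is the second reaction's zero-point step; the 5,257 reactions from one molecule with no hydrogen among the atoms whose bonds form or break have a median of -1.9, with the first tenth at -3.3 and the last at -0.8 kcal/mol: it lies between the two tenths.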